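`COc1cccc([C:8](=[O:1])[CH:7]=[C:9]=[O:10])c1.C[C:5]#[CH:2]`

Two bonds have to be made in this step, O1-C5 and C9-C2, and the reaction as drawn is `COc1cccc([C:8](=[O:1])[CH:7]=[C:9]=[O:10])c1.C[C:5]#[CH:2]>>COc1cccc(-[c:8]2[o:1][c:5](C)[cH:2][c:9](=[O:10])[cH:7]2)c1`.

As drawn, from left to right, this step is a [4+2] cycloaddition of an alpha-oxoketene with an alkyne to a 4H-pyran-4-one.

What are the two molecules on the left? One, `COc1cccc([C:8](=[O:1])[CH:7]=[C:9]=[O:10])c1`, is the alpha-oxoketene. Its ketone carbon C8 is double-bonded to O1 and single-bonded to C7; C7 is double-bonded to C9, and C9 is double-bonded to O10. The other, `[CH:2]#[C:5]C`, is propyne, with its triple bond between the methyl-bearing carbon C5 and the terminal carbon C2.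

What stands on the right? The one product, `COc1cccc(-[c:8]2[cH:7][c:9](=[O:10])[cH:2][c:5](C)[o:1]2)c1`, holds a ring of six atoms, one oxygen and five carbons. In that ring O1 is bonded to C8 and C5, C5 to C2, C2 to C9, C9 to C7, and C7 to C8. O10 stands outside the ring, on C9.

Which bonds are gone? The drawing breaks none: every atom keeps the partners it had on the left. Multiple bonds are what change. O1-C8 drops to a single bond. C7-C9 drops to a single bond. C8-C7 rises to a double bond. C5-C2, triple in the alkyne, is drawn double in the ring.

What sits at the reacting atoms? C8 carries a phenyl ring with a methoxy group meta to the point of attachment. C5 carries the methyl group. C2 and C7 carry one hydrogen each.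

Electronic energies in the gas phase are used throughout; the two levels differ in how the energy is computed, not in the structures: the geometries are those of B3LYP-D3(BJ)/def2-SVP; a reaction energy is the difference between the separate, relaxed molecules of the two sides.

The reaction energy of this step is -57.1 kcal/mol at B3LYP/def2-SVP, -63.0 kcal/mol at B3LYP-D3(BJ)/def2-SVP: the reaction energy shifts by -5.9 kcal/mol.

For this class (277 counted steps), the median shift is -6.0 kcal/mol and eight of ten fall between -7.2 kcal/mol and -4.8 kcal/mol; among those counted, this step lies inside that span.

On a further step of the class, the class's rule gives that step's reaction energy at B3LYP-D3(BJ)/def2-SVP as the one at B3LYP/def2-SVP less 6.0 kcal/mol, allowing 1.2 kcal/mol, as far as that span reaches from the median; what the margin covers is the shift's spread among the counted steps, not the error of either level.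

Worked on this step, -57.1 kcal/mol less 6.0 kcal/mol makes -63.1 kcal/mol; the value computed at B3LYP-D3(BJ)/def2-SVP is -63.0 kcal/mol; the two values lie 0.1 kcal/mol apart, inside the margin.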